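Question: what does the step `COC[C:9](COC)=[C:2]=O.[CH:5]#[CH:6]>>COC[C:9]1(COC)[C:2](=O)[CH:5]=[CH:6]1` do at its reacting atoms, and what barrier does the calculation give for it?

C9 in `COC[C:9](COC)=[C:2]=O` bears two identical methoxymethyl groups, each joined to it through a methylene carbon, which places an ether oxygen two bonds away from C9 on either side. C9 carries no hydrogen. Its neighbour C2 stands between C9 and the oxygen, is doubly bonded to both, and bears nothing else. The other molecule, `[CH:5]#[CH:6]`, is ethyne: C5 and C6 each bear one hydrogen and no other group, C5-C6 is a triple bond, and the two ends are equivalent as drawn. As drawn, from left to right, this step is a [2+2] cycloaddition of a ketene with an alkyne to a cyclobutenone.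

Four atoms take part, C9 and C2 from one molecule, C5 and C6 from the other. Two bonds form: C9-C6 and C2-C5. C9-C2 drops to a single bond. C5-C6 drops to a double bond. The carbon-oxygen double bond at C2 stays as drawn, the methoxymethyl groups take part in none of the bond changes, and no hydrogen moves. What is new in `COC[C:9]1(COC)[CH:6]=[CH:5][C:2]1=O` is a four-membered ring of carbon atoms, running C9, C2, C5, C6 and back to C9, in which C2 is a ketone carbon, C9 is a quaternary carbon holding both methoxymethyl groups, and C5 and C6 are the alkene carbons, each with its hydrogen.

On geometries from B3LYP-D3(BJ)/def2-SVP throughout: electronic energies in the gas phase, with barriers from the separated molecules. The barrier of this step: 27.9 kcal/mol at B3LYP-D3(BJ)/def2-SVP; 35.2 kcal/mol at ωB97M-V/def2-TZVP; the move, +7.3 kcal/mol. Among the 70 steps of its class computed alike the median move is +6.7 kcal/mol; between +5.8 kcal/mol and +8.1 kcal/mol lie eight of ten: this step lies inside that span. A next step of this class computed alike: its barrier at B3LYP-D3(BJ)/def2-SVP plus the class's median, give or take 1.4 kcal/mol, is what to expect at ωB97M-V/def2-TZVP: it held in eight of ten or more of these steps. For this step too the sum came within the allowance: 34.6 kcal/mol, 0.6 kcal/mol from its barrier at ωB97M-V/def2-TZVP; without the median added the miss is 7.3 kcal/mol; this step is one of the 70 steps counted.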